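A forecaster working blind had the two structures, the bonds that change, the level of theory, the medium and the question; the numbers of the calculation stayed hidden from it. The step as drawn runs `N#CC[N:2]=[N+:6]=[N-:3].N#CC[C:1]1=[CH:4]CCCC1>>N#CC[N:2]1[N:6]=[N:3][C@:1]2(CC#N)CCCC[C@H:4]12`. The step drawn here, read from left to right, is a 1,3-dipolar cycloaddition of an azide to an alkene. Partner A is `N#CC[N:2]=[N+:6]=[N-:3]`, which bears N2, N3 and N6, and partner B is `N#CC[C:1]1=[CH:4]CCCC1`, which bears C1 and C4.

Partner A carries N2 on the methylene of its cyanomethyl group. N6 stands in the middle of the azide and N3 at its end, with a formal plus charge on N6 and a formal minus charge on N3. Partner B is a six-membered ring with the double bond C4-C1. C1 bears a cyanomethyl group and no hydrogen, while C4 bears one hydrogen. As drawn, N2-C4 and N3-C1 are new bonds, C4-C1 drops to a single bond and N2-N6 drops to a single bond. The product holds a five-membered ring of N2, N6, N3, C1 and C4, fused at C4-C1 to the six-membered ring, with one cyanomethyl group on C1 and the other on N2.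

The forecaster reasoned that a methylene would insulate the cyano group in each partner. It thought that the alkene would be electronically ordinary and the azide mildly electron-poor. The forecaster concluded that the alkene should give electrons to the azide. The forecaster mistook N2 for the azide end most in want of electrons, which is in fact the terminal nitrogen, N3. C4 was thought to be the alkene carbon most ready to give them. N2-C4 should therefore be the shorter forming bond at the transition state. N3-C1 would stay the longer one, since it must reach a carbon that would end up quaternary. For the height of the barrier, the forecaster reasoned that the loss of translational and rotational freedom would add a penalty in free energy. It expected the extra substitution at C1 to push the barrier up further. The forecaster argued that two new sigma bonds gained at the expense of pi bonds should make the step exergonic. It concluded that the transition state should not be late and that it would be central.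

For the energies that come next, unless something else is named, an energy here is a free energy (low modes after Grimme, 1 atm) at ωB97M-V/def2-TZVP on geometries from B3LYP-D3(BJ)/def2-SVP in the gas phase and a barrier is counted from the separated molecules. The path has a single stage. How high is the climb to the saddle point? Its electronic cost comes in three parts: the 23.9 kcal/mol of electronic energy to distort partner A, the 10.1 kcal/mol of electronic energy to distort partner B and the electronic interaction energy of -20.9 kcal/mol between them add up to the barrier of 13.1 kcal/mol in electronic energy above the separated molecules at B3LYP-D3(BJ)/def2-SVP in the gas phase. In free energy the calculation arrives at a 35.1 kcal/mol barrier at ωB97M-V/def2-TZVP//B3LYP-D3(BJ)/def2-SVP in the gas phase, in free energy (low modes after Grimme, 1 atm), above the separated molecules. The blind forecast of 31.0 kcal/mol for the barrier in free energy (low modes after Grimme, 1 atm) above the separated molecules at ωB97M-V/def2-TZVP//B3LYP-D3(BJ)/def2-SVP in the gas phase lies 4.1 kcal/mol under the calculated value.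

Now the geometry of the saddle point, where the optimised structure has N2-C4 measuring 2.18 Å at the transition state. The forecast of 2.15 Å for N2-C4 is 0.03 Å shorter than the calculated value and counts as a hit. The other new bond of the ring appears as N3-C1 measuring 2.10 Å. The forecast of 2.42 Å for N3-C1 is 0.32 Å longer than the calculated value. The guess that N2-C4 would be the shorter forming bond does not hold. The closed ring of the product has N2-C4 measuring 1.47 Å at the product end of the path and N3-C1 measuring 1.50 Å.

How far has the bonding moved at the saddle point? Here bond orders are Wiberg bond orders in the IAO basis and charges are IAO charges, at B3LYP-D3(BJ)/def2-SVP. The new bonds appear as N2-C4 with a bond order of 0.32 at the transition state and N3-C1 with a bond order of 0.37. Alongside them stand N2-N6 with a bond order of 1.41, C4-C1 with a bond order of 1.47 and N6-N3 with a bond order of 2.06. On the way to the product, N2-C4 has covered 33% of the way to its product bond order, and N3-C1 has covered 39% of the way to its product bond order. The two forming bonds have made 36% of their change in bond order on average, with a synchronicity of 0.92 at the transition state. The blind forecast that the transition state would be central does not hold: the saddle point is early.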